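In `CCOC(=O)C[C:2]#[CH:6].C[S:1][OH:9]>>CCOC(=O)C/[CH:2]=[CH:6]/[S@:1](C)=[O:9]` the bonds to be made are C2-H9 and C6-S1, and the bond to be broken is O9-H9. As drawn, from left to right, this step is a syn addition of a sulfenic acid to an alkyne over five centres, giving the vinyl sulfoxide. One partner is a terminal alkyne whose triple bond joins C2 and C6. C6 is the terminal carbon and carries a hydrogen atom. C2 is the internal carbon and carries a methylene group, which links it to the carbonyl carbon of the ethyl ester. The other partner is methanesulfenic acid, in which S1 bears a methyl group and a single bond to O9, and O9 bears H9. In the product, C2 and C6 are joined by a double bond. C2 now bears the former H9 beside the methylene group, and C6 bears S1 beside its hydrogen atom. S1 and the methylene group are drawn on opposite sides of this double bond. O9, now without H9, is drawn doubly bonded to S1, which also holds the methyl group and C6 and is drawn as a stereocentre. The geometries come from B3LYP-D3(BJ)/def2-SVP; the barriers, electronic energies in the gas phase, count from the separated molecules. From B3LYP-D3(BJ)/def2-SVP to ωB97M-V/def2-TZVP this step's barrier goes from 8.2 kcal/mol to 14.6 kcal/mol: by +6.4 kcal/mol. Among the 338 steps of its class computed alike the median move is +6.1 kcal/mol; between +5.4 kcal/mol and +6.8 kcal/mol lie eight of ten: this step lies inside that span. For a next step of this class computed alike, add the class's median to its barrier at B3LYP-D3(BJ)/def2-SVP and allow 0.7 kcal/mol either way for the barrier at ωB97M-V/def2-TZVP: in the class itself that held for eight of ten or more of the steps. This step's own barriers, 8.2 kcal/mol at B3LYP-D3(BJ)/def2-SVP and 14.6 kcal/mol at ωB97M-V/def2-TZVP, differ by 6.4 kcal/mol; the sum with the median, 14.3 kcal/mol, is 0.3 kcal/mol off, within the allowance. The 338 steps counted include this step.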